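What actually happens to the atoms when these two molecules react, and how high is the climb?

Start from the drawing, `N#CC[C:8]#[N+:9][S-:6].CO[C@@H](C)[CH:5]=[O:2]>>CO[C@@H](C)[C@@H:5]1[S:6][N:9]=[C:8](CC#N)[O:2]1`, and look at what sits on each reacting atom. In the sulfur-bearing molecule, C8 carries a methylene group, and that methylene group carries a cyano group. C8 is drawn with a triple bond to N9. N9 bears the formal plus charge, and S6, bonded to N9, bears the formal minus charge. In the other molecule, C5 is the carbon of an aldehyde group: it is double-bonded to O2 and carries one hydrogen. Next to C5 stands a carbon that bears a methoxy group, a methyl group and a hydrogen.

The step drawn here, read from left to right, is a 1,3-dipolar cycloaddition of a nitrile sulfide to a carbonyl group.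

Now compare the two sides of the drawing. The product holds a five-membered ring. That ring runs through C5, S6, N9, C8 and O2. Two new bonds form, C8-O2 and S6-C5. O2-C5 drops to a single bond. C8-N9 is drawn triple on the left and double on the right. N9 and S6 carry no formal charge on the right. The cyano group stays outside the ring on its methylene carbon, and the carbon with the methoxy group stays on C5, also outside the ring.

For the path itself we turn to the calculation, where barriers are counted from the complex of the two partners; unless something else is named they are given in electronic energy, in the gas phase, at B3LYP-D3(BJ)/def2-SVP. Throughout, the bond orders are of Wiberg's kind, in the IAO basis and the charges are IAO charges. The path has a single stage.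

Take the pairs that must join, C8 with O2 and S6 with C5. In the calculation, 4% into the stretch of the path in which the bonds change, the electronic energy at B3LYP-D3(BJ)/def2-SVP in the gas phase stands at 2.5 kcal/mol above the complex of the two partners; C8-O2 is 2.49 Å long (bond order 0.04), S6-C5 is 2.89 Å long (0.11).

Where does the transition state lie? The transition state lies at 46% of the stretch of the path in which the bonds change.

How high does it stand? The calculation gives a barrier of 7.8 kcal/mol in electronic energy above the complex of the two partners at B3LYP-D3(BJ)/def2-SVP in the gas phase. Beside it stands a barrier of 8.4 kcal/mol in electronic energy above the complex of the two partners at ωB97M-V/def2-TZVP//B3LYP-D3(BJ)/def2-SVP in the gas phase.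

How far have the two forming bonds come at that point? The two forming bonds have made 31% of their change in bond order at the transition state, on average: by that measure (under 40% early, over 60% late) it is early; where it lies on the way, in per cent of the stretch, is another measure.

Look again at C8-O2 and S6-C5. 50% into the stretch of the path in which the bonds change, the electronic energy at B3LYP-D3(BJ)/def2-SVP in the gas phase stands at 7.7 kcal/mol above the complex of the two partners; C8-O2 is 1.97 Å long (bond order 0.31), S6-C5 is 2.50 Å long (0.41).

The point at 50% of that stretch is not the path's end: its energy stands 37.4 kcal/mol above the minimum at the product end of the path. The step as a whole comes out with a reaction energy of -29.7 kcal/mol in electronic energy between the minima at the two ends of the path at B3LYP-D3(BJ)/def2-SVP in the gas phase. For steps much like this one the more reliable ωB97M-V/def2-TZVP puts the reaction energy about 10 kcal/mol lower than B3LYP-D3(BJ)/def2-SVP does, which would make it about -40 kcal/mol for this step.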